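Three bonds are at stake in `CO[B:2](OC)[CH2:8][C:6]#[C:7]CC#N.C[CH:3]=[O:1]>>CO[B:2](OC)[O:1][C@@H:3](C)[C:7](CC#N)=[C:6]=[CH2:8]`: C7-C3 and B2-O1 form, and C8-B2 breaks. On the left, boron B2 carries two methoxy groups and the methylene carbon C8. C8 is joined to C6 of the triple bond C7-C6, and C7 bears a chain that ends in a cyano group. In the aldehyde, C3 carries a methyl group and a hydrogen and is double-bonded to O1. On the right, B2 has three oxygen atoms around it, one of them O1. O1-C3 drops to a single bond. C6-C8 rises to a double bond, and the triple bond C7-C6 gives way to a double bond, so C7, C6 and C8 end up as an allene. The step drawn here, read from left to right, is a propargylboration of an aldehyde, in which the far end of the triple bond takes the carbonyl carbon over a ring of six.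

The saddle point and the minima on both sides were optimised at B3LYP-D3(BJ)/def2-SVP, and each further level is a single point on those geometries. What barrier does the saddle point carry at the level of its own geometry? What do the other levels give for the same structures, and how far do those numbers differ from the first one?

For the energies that now enter, the level is B3LYP-D3(BJ)/def2-SVP in the gas phase and the energies are given in electronic energy, unless something else is named; a barrier is counted from the separated molecules. The starting value is a 2.2 kcal/mol barrier in electronic energy above the separated molecules at B3LYP-D3(BJ)/def2-SVP in the gas phase. A single point with a change of functional form brings a 10.7 kcal/mol barrier in electronic energy above the separated molecules at B3LYP/def2-SVP//B3LYP-D3(BJ)/def2-SVP in the gas phase. A change of basis set brings a 7.8 kcal/mol barrier in electronic energy above the separated molecules at B3LYP-D3(BJ)/def2-TZVP//B3LYP-D3(BJ)/def2-SVP in the gas phase. Another functional on that basis set yields a 5.8 kcal/mol barrier in electronic energy above the separated molecules at M06-2X/def2-TZVP//B3LYP-D3(BJ)/def2-SVP in the gas phase. Another functional with another basis set yields a 10.7 kcal/mol barrier in electronic energy above the separated molecules at ωB97X-D/6-311+G(d,p)//B3LYP-D3(BJ)/def2-SVP in the gas phase.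

The two ends of the step can be taken through the same levels. The geometry's own level gives a reaction energy in electronic energy between the separate, relaxed molecules of the two sides at B3LYP-D3(BJ)/def2-SVP in the gas phase that comes to -48.2 kcal/mol. Next in the same order stands a reaction energy in electronic energy between the separate, relaxed molecules of the two sides at B3LYP/def2-SVP//B3LYP-D3(BJ)/def2-SVP in the gas phase that comes to -41.2 kcal/mol. The change of basis set brings a reaction energy in electronic energy between the separate, relaxed molecules of the two sides at B3LYP-D3(BJ)/def2-TZVP//B3LYP-D3(BJ)/def2-SVP in the gas phase that comes to -42.2 kcal/mol. Then come a reaction energy in electronic energy between the separate, relaxed molecules of the two sides at M06-2X/def2-TZVP//B3LYP-D3(BJ)/def2-SVP in the gas phase that comes to -46.0 kcal/mol and a reaction energy in electronic energy between the separate, relaxed molecules of the two sides at ωB97X-D/6-311+G(d,p)//B3LYP-D3(BJ)/def2-SVP in the gas phase that comes to -41.7 kcal/mol.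

How large is each shift of the barrier against the level of the geometry? The levels keep their order here. In electronic energy in the gas phase, the change from B3LYP-D3(BJ)/def2-SVP to B3LYP/def2-SVP//B3LYP-D3(BJ)/def2-SVP raises the barrier, counted from the separated molecules, by 8.5 kcal/mol. Next, in electronic energy in the gas phase, the change from B3LYP-D3(BJ)/def2-SVP to B3LYP-D3(BJ)/def2-TZVP//B3LYP-D3(BJ)/def2-SVP raises the barrier, counted from the separated molecules, by 5.6 kcal/mol. For the third single point, in electronic energy in the gas phase, the change from B3LYP-D3(BJ)/def2-SVP to M06-2X/def2-TZVP//B3LYP-D3(BJ)/def2-SVP raises the barrier, counted from the separated molecules, by 3.6 kcal/mol. For the fourth, in electronic energy in the gas phase, the change from B3LYP-D3(BJ)/def2-SVP to ωB97X-D/6-311+G(d,p)//B3LYP-D3(BJ)/def2-SVP raises the barrier, counted from the separated molecules, by 8.5 kcal/mol.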